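`C[N+:1](=[CH2:9])[CH2-:2].COC(=O)O[CH:6]=[C:5](C)C`

Notes on this step. Five atoms make the ring in which the bonds change: C9, N1 and C2 from one partner, C6 and C5 from the other. The reaction as drawn: `C[N+:1](=[CH2:9])[CH2-:2].COC(=O)O[CH:6]=[C:5](C)C>>COC(=O)O[C@@H:6]1[CH2:9][N:1](C)[CH2:2][C:5]1(C)C`. The step drawn here, read from left to right, is a 1,3-dipolar cycloaddition of an azomethine ylide to an alkene.

Take the left partner, `[CH2:9]=[N+:1]([CH2-:2])C`. N1 stands in the middle of the three-atom unit and carries a methyl group and the formal positive charge. C9 is a methylene end, joined to N1 by a double bond. C2 is the other methylene end, joined to N1 by a single bond, and it carries the formal negative charge. The second partner, `COC(=O)O[CH:6]=[C:5](C)C`, is an alkene in which C6 and C5 share the double bond. C6 carries one hydrogen and the methoxycarbonyloxy group, attached through oxygen. C5 carries two methyl groups.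

Now the bonds. Two bonds form: C9-C6 and C2-C5. Each end of the three-atom unit gets one alkene carbon: C9 goes to C6, the carbon with the oxygen substituent, and C2 goes to C5, the carbon with the two methyl groups. C9-N1 drops to a single bond, and C6-C5 drops to a single bond. In `COC(=O)O[C@@H:6]1[CH2:9][N:1](C)[CH2:2][C:5]1(C)C` the five atoms are closed into a ring: N1 keeps its methyl group, C6 keeps the methoxycarbonyloxy group, and C5 is bonded to four carbons. The transition state here is endo, the reference group being the methoxycarbonyloxy group.

For the numbers from here on, the setting, unless another is named: electronic energy, B3LYP-D3(BJ)/def2-SVP, the gas phase, with a barrier measured from the complex of the two partners. For any talk of bond progress, bond orders are Wiberg bond orders in the IAO basis.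

Look at the pairs C9, C6 and C2, C5 on the climb. 25% into the stretch of the path in which the bonds change, the electronic energy at B3LYP-D3(BJ)/def2-SVP in the gas phase stands at 5.3 kcal/mol above the complex of the two partners; C9-C6 is 2.53 Å long (bond order 0.18), C2-C5 is 2.59 Å long (0.16).

Where does the transition state lie? 34% of the stretch of the path in which the bonds change lies before the transition state. How high does it stand? The calculation has a barrier that comes to 6.0 kcal/mol in electronic energy above the complex of the two partners at B3LYP-D3(BJ)/def2-SVP in the gas phase. Beside it goes a barrier that comes to 7.8 kcal/mol in electronic energy above the complex of the two partners at ωB97M-V/def2-TZVP//B3LYP-D3(BJ)/def2-SVP in the gas phase. How far have the two forming bonds come there? The two forming bonds have made 25% of their change in bond order at the transition state, on average: by that measure (under 40% early, over 60% late) it is early; where it lies on the way, in per cent of the stretch, is another measure. The path runs in one stage.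

Back to the atoms C9, C6, C2 and C5. 74% into the stretch of the path in which the bonds change, the electronic energy at B3LYP-D3(BJ)/def2-SVP in the gas phase stands at 19.1 kcal/mol below the complex of the two partners; C9-C6 is 1.91 Å long (bond order 0.80), C2-C5 is 2.00 Å long (0.75). The path goes on beyond the point at 74% of that stretch: the energy there is still 40.3 kcal/mol above the minimum at the product end of the path. The calculation gives a reaction energy that comes to -59.4 kcal/mol in electronic energy between the minima at the two ends of the path at B3LYP-D3(BJ)/def2-SVP in the gas phase. B3LYP-D3(BJ)/def2-SVP puts this step's reaction energy too high: on the same geometries ωB97M-V/def2-TZVP gives -67.4 kcal/mol.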